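The case concerns a single molecule, and its drawing already fixes most of what can be said about the step. In the reactant `CN(C)C(=O)[C@@H:7]([CH3:6])[S@@:1](C)=[O:9]`, C7 is a stereocentre carrying four groups: a hydrogen, the dimethylamide group through its carbonyl carbon, the methyl carbon C6, and the sulfur S1 of the sulfoxide. S1 is a second stereocentre; it bears a methyl group and the oxygen O9, drawn with a double bond to sulfur. C6 holds three hydrogens, and H6 is the one named among them. The amide nitrogen and the carbonyl oxygen carry no label, and the dimethylamide group stays intact on C7 from one side of the reaction to the other. In the drawing, the chain from O9 to H6 runs through S1, C7 and C6.

The reaction as drawn is `CN(C)C(=O)[C@@H:7]([CH3:6])[S@@:1](C)=[O:9]>>CN(C)C(=O)[CH:7]=[CH2:6].C[S:1][OH:9]`. Read against the product side, H6-O9 forms, H6-C6 breaks, C7-S1 breaks, and C6-C7 rises to a double bond. In `[CH2:6]=[CH:7]C(=O)N(C)C`, C6 is the methylene end of the carbon-carbon double bond, and C7 bears the dimethylamide group and a hydrogen. In `C[S:1][OH:9]`, S1 keeps its methyl group and is singly bonded to O9, which carries the former H6. The products as drawn carry no stereocentre. A single reactant gives both products, and every atom of the two products comes from it: the oxygen that takes the hydrogen is the one already bonded to sulfur on the neighbouring carbon. The bond changes belong to the same step, and one saddle point stands between the reactant and the two products. The drawn structures establish which bonds change and leave open the height of the barrier.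

Each number in a solvent rests on single points at the gas-phase geometries, in electronic energy at B3LYP-D3(BJ)/def2-SVP, and is set against the gas phase; the barrier is counted from the minimum at the reactant end of the path; up to 0.5 kcal/mol counts as about the same. For this saddle point the calculation finds a barrier of 19.4 kcal/mol in the gas phase. The conductor-like model raises the barrier by 2.7 kcal/mol in acetonitrile and raises it by 1.4 kcal/mol in toluene. SMD raises the barrier by 1.9 kcal/mol in acetonitrile and raises it by 0.7 kcal/mol in toluene. The two continuum models part most for acetonitrile: SMD gives a barrier 0.8 kcal/mol lower than the conductor-like model. The charges are IAO charges. The named atoms as drawn are the methyl carbon C6 with its hydrogen H6, the amide-bearing carbon C7, the sulfur S1 and its oxygen O9; at them H6-O9 forms, H6-C6 and C7-S1 break, and C6-C7 rises to a double bond. At the transition state the named atoms bear 0.56 e less charge, signs aside, than at the reactant end of the path. Of every 100 steps computed alike whose named atoms bear over 0.10 e less charge, signs aside, at the transition state, acetonitrile in the conductor-like model lowers the barrier in 31, leaves it about the same in 36 and raises it in 33: this step is one of the 33 with the higher barrier; in SMD acetonitrile raises this step's barrier. This step's gas-phase barrier is better taken from ωB97M-V/def2-TZVP, which on the same geometries gives 32.3 kcal/mol.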